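`Clc1ccccc1[N:7]=[N+:3]=[N-:4].COC(=O)C[C:5]#[CH:8]`

Two bonds have to form, N7-C5 and N4-C8, in `Clc1ccccc1[N:7]=[N+:3]=[N-:4].COC(=O)C[C:5]#[CH:8]>>COC(=O)C[c:5]1[n:7](-c2ccccc2Cl)[n:3][n:4][cH:8]1`. The drawing marks none as broken. Good, that is my list of new bonds.

I start with the azide `[N-:4]=[N+:3]=[N:7]c1ccccc1Cl`. Three nitrogens stand in a row. N7 carries the aryl ring, N3 is the central nitrogen, and N4 is the terminal one. N3-N4 is drawn as a double bond. The chlorine stands on the ring carbon next to the one that bears N7.

Now the alkyne `[CH:8]#[C:5]CC(=O)OC`. C5-C8 is drawn as a triple bond. C8 is the terminal carbon and holds the hydrogen. C5 holds the methylene that leads to the ester group.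

The labels fix the pairing. N7 goes to C5, the carbon with the methylene. N4 goes to C8, the carbon with the hydrogen.

The product `COC(=O)C[c:5]1[cH:8][n:4][n:3][n:7]1-c1ccccc1Cl` has a new ring of five atoms. I walk around it to check. N7 stands between N3 and C5. N4 stands between N3 and C8. The aryl ring stays on N7, and the methylene with its ester group stays on C5. The atoms close up properly.

The step drawn here, read from left to right, is a 1,3-dipolar cycloaddition of an azide to an alkyne.

The structures are settled. Now I need energies and bond orders, so I fix the terms. The setting, unless another is named: electronic energy, B3LYP-D3(BJ)/def2-SVP, the gas phase, with a barrier measured from the complex of the two partners. The bond orders are of Wiberg's kind, in the IAO basis.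

Where does the transition state lie? The transition state lies at 29% of the stretch of the path in which the bonds change. I look at N7-C5 and N4-C8 at that point. 29% of the way along the stretch of the path in which the bonds change, the electronic energy at B3LYP-D3(BJ)/def2-SVP in the gas phase lies 18.0 kcal/mol above the complex of the two partners; N7-C5 measures 2.25 Å (bond order 0.24), N4-C8 measures 2.09 Å (0.34).

How high is the climb to that point? The calculation gives a barrier of 18.0 kcal/mol in electronic energy above the complex of the two partners at B3LYP-D3(BJ)/def2-SVP in the gas phase. Right beside it stands a barrier of 21.7 kcal/mol in electronic energy above the complex of the two partners at ωB97M-V/def2-TZVP//B3LYP-D3(BJ)/def2-SVP in the gas phase.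

Is this transition state early or late? At the transition state the two forming bonds stand, on average, at 23% of their change in bond order; under 40% counts as early and over 60% as late, so it is early; the per cent of the stretch measures something else, the place on the way. I note the shape of the profile as well. The path has a single stage.

Then I look at N7-C5 and N4-C8 once more, on the far side of the top. 75% of the way along the stretch of the path in which the bonds change, the electronic energy at B3LYP-D3(BJ)/def2-SVP in the gas phase lies 20.6 kcal/mol below the complex of the two partners; N7-C5 measures 1.78 Å (bond order 0.83), N4-C8 measures 1.52 Å (1.06).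

The path goes on beyond the point at 75% of that stretch: the energy there is still 43.6 kcal/mol above the minimum at the product end of the path. The calculation gives a reaction energy that comes to -64.2 kcal/mol in electronic energy between the minima at the two ends of the path at B3LYP-D3(BJ)/def2-SVP in the gas phase.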